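How high is the barrier of the step `COc1cccc([C@H:2]([CH2:7][CH:4]=[CH2:6])[CH:5]=[CH2:1])c1>>COc1cccc(/[CH:2]=[CH:5]/[CH2:1][CH2:6][CH:4]=[CH2:7])c1`, and in which kind of energy, level and medium is that height quoted?

C2 carries the methoxyphenyl ring, one hydrogen, the methylene carbon C7 and the vinyl carbon C5. The methoxy group stands meta to the ring carbon that bears C2. C5 carries the double bond C5-C1, and C7 is joined to C4, which carries the double bond C6-C4. The new bond C6-C1 forms and C7-C2 breaks. C2-C5 and C4-C7 each rise to a double bond, while C5-C1 and C6-C4 each drop to a single bond.

As drawn, from left to right, this step is a Cope rearrangement.

At the transition state the reacting atoms form a ring of six atoms, in a boat. The forecaster assumed a parent-like barrier for the chair form. It expected the boat form to add to that barrier. It expected the aryl group on C2 to lower the barrier somewhat by stabilising partial radical character at C2. The forecaster reasoned that turning a terminal alkene into an internal alkene conjugated with the ring should be favourable. It concluded that the product should lie below the reactant in energy.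

For the energies, the level is ωB97M-V/def2-TZVP//B3LYP-D3(BJ)/def2-SVP in the gas phase, the energies are given in electronic energy and a barrier is counted from the reactant at its lowest located minimum, unless something else is named. The calculation places the step at a 44.0 kcal/mol barrier above the reactant at its lowest located minimum, in electronic energy at ωB97M-V/def2-TZVP//B3LYP-D3(BJ)/def2-SVP in the gas phase. On the height of the climb: the blind forecast of 37.0 kcal/mol for the barrier in electronic energy above the reactant at its lowest located minimum at ωB97M-V/def2-TZVP//B3LYP-D3(BJ)/def2-SVP in the gas phase lies 7.0 kcal/mol under the calculated value.

Other kinds of energy stand beside this one. Next comes a 42.7 kcal/mol barrier above the reactant at its lowest located minimum, in electronic energy with zero-point energy at ωB97M-V/def2-TZVP//B3LYP-D3(BJ)/def2-SVP in the gas phase. After it stands a 42.2 kcal/mol barrier above the reactant at its lowest located minimum, in enthalpy at ωB97M-V/def2-TZVP//B3LYP-D3(BJ)/def2-SVP in the gas phase. The free energy then brings a 44.0 kcal/mol barrier above the reactant at its lowest located minimum, in free energy (harmonic, 1 atm) at ωB97M-V/def2-TZVP//B3LYP-D3(BJ)/def2-SVP in the gas phase.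

The standard state of a free energy names the pressure or concentration to which each species is referred, for a dissolved species a fixed concentration. With that reference and the treatment of the low modes, the step has a 43.5 kcal/mol barrier above the reactant at its lowest located minimum, in free energy (low modes after Grimme, 1 M) at ωB97M-V/def2-TZVP//B3LYP-D3(BJ)/def2-SVP in the gas phase.

The same geometries can also be taken to other levels. On the geometries optimised at B3LYP-D3(BJ)/def2-SVP, the saddle point's and those of the minima on both sides, the barrier in electronic energy above the reactant at its lowest located minimum in the gas phase comes to 34.6 kcal/mol at B3LYP-D3(BJ)/def2-SVP, 34.5 kcal/mol at B3LYP-D3(BJ)/6-31G(d), 41.3 kcal/mol at M06-2X/6-311+G(d,p), 43.8 kcal/mol at ωB97X-D/6-311+G(d,p) and 44.0 kcal/mol at ωB97M-V/def2-TZVP.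

Continuum solvent comes last in this comparison. Going from the gas phase to the SMD (solvation model based on density) continuum model of toluene at B3LYP-D3(BJ)/def2-SVP, in electronic energy, moves the barrier, counted from the reactant at its lowest located minimum, by 0.4 kcal/mol: the two values count as about the same. Going from the gas phase to the SMD (solvation model based on density) continuum model of acetonitrile at B3LYP-D3(BJ)/def2-SVP, in electronic energy, moves the barrier, counted from the reactant at its lowest located minimum, by 0.5 kcal/mol: the two values count as about the same.

What remains is where the step leads. The blind forecast of -5.0 kcal/mol for the reaction energy in electronic energy between the reactant and the product, each at its lowest located minimum at ωB97M-V/def2-TZVP//B3LYP-D3(BJ)/def2-SVP in the gas phase lies 1.9 kcal/mol under the calculated value and counts as a hit. The path has a reaction energy of -3.9 kcal/mol between the minima at the two ends of the path, in electronic energy at ωB97M-V/def2-TZVP//B3LYP-D3(BJ)/def2-SVP in the gas phase.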